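I read the drawing before anything else. Here is the step: `c1n2c(n[c:7](c1)[Cl:4])c(/C=N/N(S(c1cc(Br)ccc1C)(=O)=O)C)cn2.c1cc(cc[c:9]1[O-:8])F>>c1c(cc(S(N(C)/N=C/c2cnn3c2n[c:7](cc3)[O:8][c:9]2ccc(F)cc2)(=O)=O)c(c1)C)Br.[Cl-:4]`. C7 sits in the six-membered ring of a fused pair of rings, and it carries Cl4. One ring neighbour of C7 is a nitrogen, the other a carbon that bears hydrogen. That nitrogen is bonded to a carbon shared by the two rings. The other shared atom is a nitrogen. The five-membered ring carries the side chain with the sulfonyl group and the aryl ring that bears bromine and methyl. I call this molecule the substrate. The other partner is the 4-fluorophenoxide. Its anionic oxygen O8 sits on C9, and the fluorine stands para to C9.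

Now the bonds. C7-O8 forms. C7-Cl4 breaks. On the right, Cl4 stands alone as chloride.

What happens here is an attack of an anion at a halogen-bearing aromatic carbon.

I have my questions. How long are the forming and breaking bonds at the saddle point? Which partner gives electrons? How large is the barrier? Where does the step finish?

Lengths come next. I need a reference for C7-Cl4. The computed structure has C7-Cl4 of length 1.74 Å in the path's first minimum. Beside it I set lengths of 2.03 Å for C7-O8 and 1.76 Å for C7-Cl4 in the transition structure. For C7-O8 I want the other side too. The computed product has C7-O8 measuring 1.35 Å at the path's end.

Lengths are one measure, and I want a second. For the bonds I take this one: charges and Wiberg bond orders stem from GFN2-xTB. The saddle point carries a C7-O8 bond order of 0.30 at the transition state and a C7-Cl4 bond order of 0.95. I ask about the other bond of O8. The same structure has a C9-O8 bond order of 1.28.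

Now the electrons. Which partner gives them? The 4-fluorophenoxide has given up charge at the transition state, and the substrate has taken up charge at the transition state.

On to the height. For the energies, the measure is gas-phase electronic energy, from the partners' complex, unless said otherwise. The source of the energies and geometries is a neural network potential, OrbMol v2. In the calculation, this step has a barrier that comes to 4.3 kcal/mol. The path started from one starting conformer.

Where does it finish? The calculation finds a reaction energy that comes to -25.5 kcal/mol between the minima at either end, with the products together as one complex. The potential mimics ωB97M-V in def2-TZVPD. The energy of the saddle point was lowered by three tenths of a kcal/mol, to match DFT on similar steps.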